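You begin with the ring of four reacting atoms at the saddle point, and you read it from this reaction: `[H]/N=[CH:3]/[C:7](O)=[CH:8]\C>>C[CH2:8][C:7](O)=[C:3]=N`. A class here gathers steps in which the same bonds change; in this step a carbon-hydrogen bond forms, a carbon-hydrogen bond breaks, a carbon-carbon single bond becomes a double bond and a carbon-carbon double bond becomes a single bond; its fellow members are steps that start from one molecule, from a public data set, recomputed here. Membership goes by the changing bonds and by which of them share an atom, not by what else the molecule bears; the largest member has 8 non-hydrogen atoms.

Which atoms make up that ring? They are C3, H3, C8 and C7, in that order. What is the reactant? Read it from its nitrogen end. The nitrogen bears one hydrogen and stands in a double bond to C3. C3 bears H3 and has a single bond to C7. C7 bears a hydroxyl group and stands in a double bond to C8. C8 bears one hydrogen and a methyl group. You are looking at an imine and an enol, joined by the single bond C7-C3.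

Which bonds must change? C3-H3 breaks and C8-H3 forms. C7-C3 rises to a double bond, and C7-C8 drops to a single bond. What is new in the product? It is a ketenimine: C3 now bears no hydrogen and stands in double bonds to C7 and to the nitrogen, two cumulated double bonds in one chain. C8 is now a methylene carbon, bearing the former H3, one further hydrogen and the methyl group.

In this class one molecule passes through the saddle point; its barriers here are measured from the minimum at the reactant end of the path, at B3LYP-D3(BJ)/def2-SVP, on that level's own geometries and harmonic frequencies, the gas ideal at 1 atm, 298.15 K. Zero-point energy, thermal enthalpy and entropy all change on the way up; the first two changes, and minus the temperature times the third, make the electronic barrier a free energy of activation. This step has an electronic barrier of 79.4 kcal/mol; in free energy it stands at 75.3 kcal/mol: a correction of -4.1 kcal/mol. Among 194 steps of this class the correction runs from -4.5 kcal/mol to -2.9 kcal/mol in four cases of five, with -3.8 kcal/mol as its median; the step told here lies inside that range. On a further step of the class take 3.8 kcal/mol off the electronic barrier and keep a margin of 0.9 kcal/mol: that held in at least four of five counted steps. 79.4 kcal/mol less 3.8 kcal/mol leaves 75.6 kcal/mol; computed: 75.3 kcal/mol; the gap, 0.3 kcal/mol, lies inside the margin.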